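Student: Where along the path does the transition state sit when `C[C:3](=[O:5])[N:9]=[C:1](O)O` closes to `CC1=NC(O)(O)O1`, and how high is it?

Let us begin with what the drawing shows. The reactant is an open chain. C3 carries a methyl group and a double bond to the oxygen O5. C3 is also joined by a single bond to the nitrogen N9. N9 is doubly bonded to C1, and C1 bears two hydroxyl groups. In the product, C1 is attached to O5 as well, so a ring of four atoms closes, made of C1, N9, C3 and O5. Four bonds are involved. C1-O5 forms. C1-N9 drops to a single bond. C3-N9 rises to a double bond. C3-O5 drops to a single bond. The two hydroxyl groups stay on C1 and the methyl group stays on C3.

What would one expect from the structures alone? The forecaster reasoned that a chain with two double bonds is traded for a small ring with only one, so that the product should lie above the reactant. It reasoned that the two hydroxyl groups would feed lone-pair density into the double bond at C1 and make this carbon a poor target for the incoming oxygen. The methyl group was thought to help the oxygen only slightly. From an uphill step the forecaster inferred that the transition state should look like the product. The forecaster pictured the ring closure and the shift of the two double bonds as a single coupled motion, and it expected no plateau and no second event on the way. For the height the forecaster argued from the cost of the small ring and from the reluctant carbon.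

Now we follow the path itself, and two conventions come before anything else. For the energies, the level is B3LYP-D3(BJ)/def2-SVP in the gas phase and the energies are given in electronic energy, unless something else is named; a barrier is counted from the minimum at the reactant end of the path. For the bonding, the bond orders are of Wiberg's kind, in the IAO basis and the charges are IAO charges.

The thing to watch is the gap between C1 and O5, the two atoms that are unconnected in the drawn reactant. Near the start of the stretch, 7% into the stretch of the path in which the bonds change, the electronic energy at B3LYP-D3(BJ)/def2-SVP in the gas phase stands at 36.5 kcal/mol above the minimum at the reactant end of the path; C1-O5 is 2.18 Å long (bond order 0.08).

Keep your eye on the same pair of atoms and move on toward the product end, to the top of the profile. There, 77% into the stretch of the path in which the bonds change, the electronic energy at B3LYP-D3(BJ)/def2-SVP in the gas phase stands at 43.3 kcal/mol above the minimum at the reactant end of the path; C1-O5 is 1.76 Å long (bond order 0.50).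

Where does the transition state lie, then? In the calculation, the transition state comes at 77% of the stretch of the path in which the bonds change. On its position: the blind forecast that the transition state would be late holds: judged by how far the bond changes have come, the transition state is late. On the shape of the path: the forecast that the path would run in one stage holds: the path has a single stage.

That leaves your second question, the height. The calculation gives a barrier of 43.3 kcal/mol in electronic energy above the minimum at the reactant end of the path at B3LYP-D3(BJ)/def2-SVP in the gas phase. A second energy on the same geometry gives a barrier of 36.8 kcal/mol in electronic energy above the minimum at the reactant end of the path at ωB97M-V/def2-TZVP//B3LYP-D3(BJ)/def2-SVP in the gas phase. On the height: the blind forecast of 40.0 kcal/mol for the barrier in electronic energy above the minimum at the reactant end of the path at B3LYP-D3(BJ)/def2-SVP in the gas phase came out 3.3 kcal/mol too low.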